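Exam question: what happens, bond by bond, along the path of the reaction `C/[N+:6]([CH2-:8])=[CH:2]\c1ccc(F)cc1.[CH:3]#[CH:9]>>C[N:6]1[CH2:8][CH:9]=[CH:3][C@H:2]1c1ccc(F)cc1`?

The ring in which the bonds change has five atoms: C2, N6, C8, C9 and C3. The step drawn here, read from left to right, is a 1,3-dipolar cycloaddition of an azomethine ylide to an alkyne. In the left-hand partner `[CH2-:8]/[N+:6](C)=[CH:2]/c1ccc(F)cc1`, N6 bears a methyl group and a formal positive charge, C8 is a methylene end with a formal negative charge, and C2 is joined to N6 by a double bond and carries the fluorophenyl group. The other partner, `[CH:3]#[CH:9]`, brings C3 and C9, joined by a triple bond and each bearing one hydrogen.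

In the drawn product `C[N:6]1[CH2:8][CH:9]=[CH:3][C@H:2]1c1ccc(F)cc1`, these five atoms make up a ring, and N6 still bears its methyl group. C8 is a ring methylene joined to N6 and C9, C9 and C3 each carry one hydrogen, and C2 is joined to N6, C3 and the fluorophenyl group and carries one hydrogen. Two bonds form, C2-C3 and C8-C9. C3-C9 is a double bond in the product, and C2-N6 drops to a single bond. Both formal charges are gone from the product as drawn.

Unless something else is named, an energy here is an electronic energy at B3LYP-D3(BJ)/def2-SVP in the gas phase, and a barrier is counted from the complex of the two partners. The charges are IAO charges and the bond orders are of Wiberg's kind, in the IAO basis. What stands open is where the transition state lies on the path, how high it is, and how far the bond changes have come there.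

The atoms to watch from here on are C2 with C3 and C8 with C9. In the calculation, 2% of the way along the stretch of the path in which the bonds change the electronic energy at B3LYP-D3(BJ)/def2-SVP in the gas phase lies 1.3 kcal/mol above the complex of the two partners; C2-C3 measures 2.72 Å (bond order 0.08), C8-C9 measures 2.75 Å (0.08).

Where on this path does the transition state lie? By the calculation, 24% of the stretch of the path in which the bonds change lies before the transition state.

How high is that transition state? The calculation finds a barrier of 2.8 kcal/mol above the complex of the two partners, in electronic energy at B3LYP-D3(BJ)/def2-SVP in the gas phase. Beside it stands a barrier of 3.1 kcal/mol above the complex of the two partners, in electronic energy at ωB97M-V/def2-TZVP//B3LYP-D3(BJ)/def2-SVP in the gas phase.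

How far have the bond changes come at that transition state? Judged by how far the bond changes have come at the transition state, 18% on average (under 40% early, over 60% late), the transition state is early; the per cent of the stretch says where it lies on the way, which is another measure. The path has a single stage.

C2-C3 and C8-C9 are again the bonds to look at. On the computed path, 99% of the way along the stretch of the path in which the bonds change the electronic energy at B3LYP-D3(BJ)/def2-SVP in the gas phase lies 65.0 kcal/mol below the complex of the two partners; C2-C3 measures 1.64 Å (bond order 0.94), C8-C9 measures 1.56 Å (0.99). From the point at 99% of that stretch the energy has 13.4 kcal/mol yet to fall to the minimum at the product end of the path. In the calculation the step has a -78.4 kcal/mol reaction energy between the minima at the two ends of the path, in electronic energy at B3LYP-D3(BJ)/def2-SVP in the gas phase.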